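What happens in this step, `CC[C+]([CH:8]=[CH2:4])/[CH:7]=[CH:6]/Cl>>CCC1=[CH:7][C@@H:6](Cl)[CH2:4][CH+:8]1`, and how high is its barrier?

Let us start with the drawing. The formal positive charge sits on the middle carbon of the chain, and that carbon bears three groups: an ethyl group, a vinyl arm made of C8 and C4, and a second arm made of C7 and C6. C4 is a methylene end. C6 carries one hydrogen and the chlorine atom, which puts the chlorine directly on a reacting atom. The ethyl group stays on the middle carbon, right next to both C7 and C8.

As drawn, from left to right, this step is a 4 pi electrocyclic ring closure of a pentadienyl cation.

Now compare the two sides. C4-C6 is the new bond, and it joins the ends of the two arms. The product as drawn holds a five-membered ring. C4-C8 drops to a single bond, and C7-C6 drops to a single bond as well. In the product the formal charge stands on C8, and a double bond links C7 to the carbon with the ethyl group.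

By bond order is meant the Wiberg bond order in the IAO basis, by charge the IAO charge, at B3LYP-D3(BJ)/def2-SVP.

Several questions are open now. How long is the new bond at the saddle point, and how far has it come? Do the two double bonds give way with it? What happens to the charge on the two ends that meet?

Take the geometry to begin with. The saddle point has a single imaginary frequency of 346i cm-1. The optimised structure has C4-C6 measuring 2.10 Å at the transition state, and the path ends with C4-C6 measuring 1.54 Å at the product end of the path. In the same structure the new link carries a bond order of 0.43 for C4-C6 at the transition state. C4-C6 has made 41% of its change in bond order.

Next, the two drawn double bonds. The calculation has a bond order of 1.44 for C4-C8, alongside a bond order of 1.30 for C7-C6.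

On to the ends that meet. The methylene end goes with -0.16 e on C4 at the reactant end of the path and -0.20 e on C4 at the transition state. The end with the chlorine goes with -0.04 e on C6 at the reactant end of the path and -0.07 e on C6 at the transition state.

Where between reactant and product does this structure lie, and does the path pause anywhere? Here the transition state is central, and the path runs in one stage.

That leaves your question on the height. The level is ωB97M-V/def2-TZVP//B3LYP-D3(BJ)/def2-SVP in the gas phase and the energies are given in free energy (low modes after Grimme, 1 atm), unless something else is named; a barrier is counted from the reactant at its lowest located minimum. For this ring closure the calculation finds a barrier in free energy (low modes after Grimme, 1 atm) above the reactant at its lowest located minimum at ωB97M-V/def2-TZVP//B3LYP-D3(BJ)/def2-SVP in the gas phase that comes to 10.5 kcal/mol.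

And where does the step end? The ring closure finishes with a reaction energy in free energy (low modes after Grimme, 1 atm) between the separate, relaxed molecules of the two sides at ωB97M-V/def2-TZVP//B3LYP-D3(BJ)/def2-SVP in the gas phase that comes to -8.4 kcal/mol.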